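Which bonds change in the reaction `CC[C:6]#[N+:4][N-:7]C.Cl[C:1]#[CH:9]>>CC[c:6]1[n:4][n:7](C)[cH:9][c:1]1Cl`, and what barrier does this step carry?

C6-C1 and N7-C9 have to be made, and nothing has to be broken outright. C6-N4 and C1-C9 stay in place, each triple as drawn on the left and a ring bond as drawn on the right. The reactant `CC[C:6]#[N+:4][N-:7]C` is a chain of C6, N4 and N7: C6 carries the ethyl group, N4 carries the formal plus charge and no substituent, and N7 carries the formal minus charge and the methyl group. The reactant `[CH:9]#[C:1]Cl` brings C1, which carries the chlorine, and C9, which carries the hydrogen. Each end of the chain meets one end of the triple bond: C6 takes C1, and N7 takes C9. The two new bonds close a ring. The product `CC[c:6]1[n:4][n:7](C)[cH:9][c:1]1Cl` has a ring of five atoms, two of them adjacent nitrogens. Read round the ring, the atoms run C6, N4, N7, C9, C1. The ethyl group stays on C6, the methyl group on N7, the chlorine on C1 and the hydrogen on C9, so the carbon with the chlorine stands beside the carbon with the ethyl group, and the nitrogen with the methyl group stands beside the carbon with the hydrogen. The product as drawn has no formal charges: the plus on N4 and the minus on N7 are gone from the structure.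

What does it cost to reach the saddle point between these structures?

Each number in a solvent rests on single points at the gas-phase geometries, in electronic energy at B3LYP-D3(BJ)/def2-SVP, and is set against the gas phase; the barrier is counted from the complex of the two partners; up to 0.5 kcal/mol counts as about the same.

The calculation finds a barrier of 10.4 kcal/mol in the gas phase.

Acetonitrile lowers the barrier by 0.9 kcal/mol in the conductor-like model and lowers it by 1.3 kcal/mol in SMD.

Toluene lowers the barrier by 0.5 kcal/mol in the conductor-like model and lowers it by 0.4 kcal/mol in SMD: both count as about the same as in the gas phase.

Between the two solvents in the conductor-like model the barrier differs by 0.4 kcal/mol, which counts as about the same.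

By charge is meant the IAO charge.

The labelled atoms are C6, N4 and N7 of the chain and C1 and C9 of the triple bond, and at them the new bonds C6-C1 and N7-C9 form while the triple bonds C6-N4 and C1-C9 as drawn become ring bonds.

The labelled atoms bear 0.14 e less charge, whatever its sign, at the transition state than at the reactant end of the path.

In every 100 steps computed alike whose labelled atoms bear over 0.10 e less charge, signs aside, at the transition state, acetonitrile in the conductor-like model lowers the barrier in 31, raises it in 34 and leaves it about the same in 35: this step belongs to the 31 with the lower barrier; in SMD acetonitrile lowers this step's barrier.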